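`c1ccc([C@H:2]([CH:1]=[CH2:8])[O:4][C:5]#[N:6])cc1`

Both reactions are the same single rearrangement. C2 carries the oxygen O4, O4 carries the cyano carbon C5, and C5 ends in the nitrogen N6. C2 is also joined to C1, and C1 to the methylene end C8. In both reactions N6-C8 forms and O4-C2 breaks. C5-O4 and C2-C1 each rise to a double bond, C5-N6 drops from a triple to a double bond, and C1-C8 drops to a single bond. At the transition state the reacting atoms form a ring of six atoms.

One thing differs: the group on C2. The phenyl member starts from `[CH2:8]=[CH:1][C@H:2]([O:4][C:5]#[N:6])c1ccccc1`, the methoxymethyl member from `[CH2:8]=[CH:1][C@@H:2](COC)[O:4][C:5]#[N:6]`. This group stands on an atom that loses a bond. How high is the barrier with each group? And does the change on C2 reach the bond that breaks at C2, the bond that forms at C8, or both?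

The barrier comes next. Energies are given in electronic energy at ωB97M-V/def2-TZVP//B3LYP-D3(BJ)/def2-SVP in the gas phase, unless something else is named, and a barrier is counted from the reactant at its lowest located minimum. In the calculation, going from the methoxymethyl member to the phenyl member lowers the barrier in electronic energy above the reactant at its lowest located minimum at ωB97M-V/def2-TZVP//B3LYP-D3(BJ)/def2-SVP in the gas phase by 2.1 kcal/mol, from 20.2 kcal/mol to 18.1 kcal/mol.

What do the two transition states look like? The bond orders are of Wiberg's kind, in the IAO basis and the charges are IAO charges, at B3LYP-D3(BJ)/def2-SVP. The varied group stands on C2. The bond to ask about next is O4-C2, the one that breaks there. How far has it gone in each member, and what charges do the reacting atoms carry? The two members are about the same in the share of its change in bond order that O4-C2 has made, the charge on N6, the charge on O4, the charge on C2 and the charge on C8, all at the transition state.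

Then the new bond. N6-C8 forms at C8, a carbon that carries neither varied group. How far has it come? The share of its change in bond order that N6-C8 has made at the transition state of the methoxymethyl member, 19%, is larger than that at the transition state of the phenyl member, 13%.

Which of the two bonds is further along within each member? At the transition state of the phenyl member, N6-C8 is less advanced than O4-C2, and at the transition state of the methoxymethyl member, N6-C8 is less advanced than O4-C2.

Where on the path do these saddle points stand? The transition state is early in both members.

Where does the step end? For the finished rearrangement, the computed result is that the reaction energy in electronic energy between the separate, relaxed molecules of the two sides at ωB97M-V/def2-TZVP//B3LYP-D3(BJ)/def2-SVP in the gas phase for the phenyl member, -26.9 kcal/mol, is lower than that for the methoxymethyl member, -25.0 kcal/mol.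

Then a second look at the two barriers: by the calculation, the barrier in electronic energy above the reactant at its lowest located minimum at B3LYP-D3(BJ)/def2-SVP in the gas phase for the phenyl member, 11.9 kcal/mol, is lower than that for the methoxymethyl member, 15.4 kcal/mol.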